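At the reactant end of the path stands `[H]/[N:7]=[NH+]\[C:2](N)=[N:5]/[CH2-:8]`, an open chain. C2 carries an amino group, is drawn with a double bond to N5, and is singly bonded to a protonated nitrogen. That nitrogen holds the formal positive charge and is doubly bonded to N7, which bears one hydrogen. On the other side, N5 carries the methylene end C8, and C8 holds the formal negative charge. The two chain ends, C8 and N7, have no bond between them in the drawing.

The product is `N[C:2]1=[N:5][CH2:8][NH:7]N1`. Here C8 is bonded to N7, so a five-membered ring has closed, and neither formal charge remains. As drawn, one bond forms: C8-N7 is the new bond. No bond is drawn as breaking. The whole step is `[H]/[N:7]=[NH+]\[C:2](N)=[N:5]/[CH2-:8]>>N[C:2]1=[N:5][CH2:8][NH:7]N1`.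

What is open? How high is the barrier to joining the two ends? Where on the way does the transition state lie? How long is the contact between C8 and N7 there, and how much bond is already in it? And what does the molecule look like when the changes are at their end?

Two conventions are needed for the answers. For the energies, the level is B3LYP-D3(BJ)/def2-SVP in the gas phase and the energies are given in electronic energy, unless something else is named; a barrier is counted from the minimum at the reactant end of the path. For the bonding, by bond order is meant the Wiberg bond order in the IAO basis, by charge the IAO charge.

Does the ring close in one go, or is there a halt on the way? In the calculation, the path has a single stage.

Where is the top of the path? The thing to look at is the gap between the carbon that holds the negative charge and the nitrogen at the other chain end. The computed path shows that at 20% of the stretch of the path in which the bonds change the electronic energy at B3LYP-D3(BJ)/def2-SVP in the gas phase is 1.7 kcal/mol above the minimum at the reactant end of the path, with C8-N7 at 2.62 Å (bond order 0.34). This is the saddle point itself: the transition state lies at 20% of the stretch of the path in which the bonds change. As for its character, judged by how far the bond changes have come, the transition state is early.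

How high is that top as a barrier? The level of the geometry yields a barrier of 1.7 kcal/mol in electronic energy above the minimum at the reactant end of the path at B3LYP-D3(BJ)/def2-SVP in the gas phase. Single-point energies on the same geometries yield a barrier of 0.1 kcal/mol in electronic energy above the minimum at the reactant end of the path at ωB97M-V/def2-TZVP//B3LYP-D3(BJ)/def2-SVP in the gas phase.

Beyond the saddle point, the same pair of atoms stays the thing to watch. Where does the new bond reach the middle of its change? By the computed bond orders, C8-N7 is half changed at 52% of the stretch of the path in which the bonds change.

What remains is the product end, with the ring drawn closed and C8 a plain methylene group between N5 and N7. How long is the new bond there, and where does the energy stand? Close to the end of the changes, at 99% of the stretch of the path in which the bonds change the electronic energy at B3LYP-D3(BJ)/def2-SVP in the gas phase is 38.7 kcal/mol below the minimum at the reactant end of the path, with C8-N7 at 1.56 Å (bond order 0.94).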